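In `Cl[C:5]#[N+:8][O-:3].COC[C:4]#[N:6]>>COC[c:4]1[o:3][n:8][c:5](Cl)[n:6]1` two bonds have to be made, C5-N6 and O3-C4, and one of the three bonds in each of C5-N8 and N6-C4 has to be given up. The step drawn here, read from left to right, is a 1,3-dipolar cycloaddition of a nitrile oxide to a nitrile. The nitrile oxide `[O-:3][N+:8]#[C:5]Cl` carries chlorine on C5, which is triple-bonded to N8; N8 bears the formal positive charge and is singly bonded to O3, which bears the formal negative charge. The nitrile `COC[C:4]#[N:6]` has its triple bond between C4 and N6, and C4 carries a methoxymethyl group. The product `COC[c:4]1[n:6][c:5](Cl)[n:8][o:3]1` has a new ring of five atoms, O3, C4, N6, C5 and N8, with both formal charges gone; C5 now bears chlorine and a double bond to N8, C4 the methoxymethyl group and a double bond to N6. Barriers from the separated molecules, in electronic energy, in the gas phase, on geometries optimised at B3LYP-D3(BJ)/def2-SVP. 12.0 kcal/mol at M06-2X/def2-TZVP, 8.7 kcal/mol at ωB97M-V/def2-TZVP: this step's barrier moves by -3.3 kcal/mol between the two. The class's own record, 66 steps computed alike: a median move of -2.9 kcal/mol, eight of ten from -3.3 kcal/mol to -2.3 kcal/mol: this step lies at the lower edge of that span. For a next step computed alike expect the barrier at ωB97M-V/def2-TZVP within 0.6 kcal/mol of its barrier at M06-2X/def2-TZVP plus the class's median: eight of ten or more of the counted steps lay inside. If nothing is added, this step's barrier at M06-2X/def2-TZVP is 3.3 kcal/mol off the one at ωB97M-V/def2-TZVP; once the median is added the distance is 0.4 kcal/mol (the sum: 9.1 kcal/mol): within the allowance. This step is one of the 66 steps counted.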